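Start with what the drawings show. The first member is `N#CC[C@@H:6]1[O:7][CH2:9]1`, the second `OC[C@@H:6]1[O:7][CH2:9]1`. Each is an epoxide, a three-membered ring made of C6, O7 and C9. C9 is the unsubstituted ring carbon and carries H9. C6 carries the side chain, and that side chain is the one thing that varies: a cyanomethyl group in one member, a hydroxymethyl group in the other. The varied group sits directly on C6, an atom that changes its bonding, while the cyano or hydroxyl function itself stands one methylene further out.

Written out for the cyanomethyl member, the step is `N#CC[C@@H:6]1[O:7][CH2:9]1>>N#CC[CH2:6][O+:7]=[CH-:9]`. Between reactant and product C6-C9 breaks and C9-H9 breaks, while C6-H9 forms. In the product, `[CH-:9]=[O+:7][CH2:6]CC#N` or `[CH-:9]=[O+:7][CH2:6]CO`, the ring is gone, C6 is a saturated carbon attached to O7, and C9 is drawn with a formal negative charge next to a formally positive O7.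

What would one expect from the structures alone? The forecaster reasoned that H9 arrives at C6 as a hydride, and that C6 should therefore be short of electrons at the transition state. It argued that the cyano group would pull density away from C6 through the methylene and would make that state costlier to reach. The hydroxymethyl group was thought to pull more gently, and its hydroxyl hydrogen could lean toward O7 or C9 for some extra stabilisation. The forecaster expected both effects to point the same way, giving the hydroxymethyl member the lower barrier by a few units.

Before any energy, the convention: barriers are counted from the reactant as the data set optimised it; unless something else is named they are given in electronic energy, in the gas phase, at ωB97X-D3/def2-TZVP. The energies at ωB97X-D3/def2-TZVP are those of the data set of Grambow, Pattanaik and Green; the set checked for each saddle point that the motion of the imaginary mode fits the bonds that change and reports no path followed down from any of them; bond orders, charges and any energy named at B3LYP-D3(BJ)/def2-SVP are ours, on the data set's geometries. On which member comes out where: the blind forecast that the hydroxymethyl member would have the lower barrier holds: the barrier in electronic energy at ωB97X-D3/def2-TZVP in the gas phase (above the reactant as the data set optimised it) for the cyanomethyl member, 82.5 kcal/mol, is higher than that for the hydroxymethyl member, 81.4 kcal/mol. As for the size of the difference, the blind forecast of 3.0 kcal/mol for the gap by which the hydroxymethyl member would lie below the other, both barriers taken in electronic energy at ωB97X-D3/def2-TZVP in the gas phase (above the reactant as the data set optimised it), came out 1.9 kcal/mol too large, which counts as a hit. Stated directly, the barrier in electronic energy at ωB97X-D3/def2-TZVP in the gas phase (above the reactant as the data set optimised it) of the cyanomethyl member lies 1.1 kcal/mol above that of the hydroxymethyl member.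

Now the two saddle points, with a word on definitions: charges are IAO charges and bond orders are Wiberg bond orders in the IAO basis, at B3LYP-D3(BJ)/def2-SVP on the data set's geometries. The hydrogen shift comes up for the cyanomethyl member: C9-H9 and C6-H9 are about equally far along at the transition state of the cyanomethyl member. Setting the new bond to hydrogen against the ring bond, C6-H9 and C6-C9 are about equally far along at the transition state of the cyanomethyl member. In the other compound, C9-H9 and C6-H9 are about equally far along at the transition state of the hydroxymethyl member. For the position of the saddle point between the two sides, the transition state is late in both members. Side by side, the two members are about the same in the share of its change in bond order that C6-H9 has made, the share of its change in bond order that C9-H9 has made, the share of its change in bond order that C6-C9 has made, the charge on C9 and the charge on H9, all at the transition state. The substituted carbon is where a contrast appears: the charge on C6 at the transition state of the cyanomethyl member, 0.02 e, is more positive than that at the transition state of the hydroxymethyl member, -0.01 e. That leaves the energy of the product side, where the reaction energy in electronic energy at ωB97X-D3/def2-TZVP in the gas phase (between the two sides as the data set optimised them) for the cyanomethyl member, 50.8 kcal/mol, is higher than that for the hydroxymethyl member, 49.7 kcal/mol.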